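Here is the problem as it is set. Take the step `C=[CH:5][N:6](O)[N:1](C)[CH:3]=O>>C/[N:1]=[N:6]\O.C=[CH:5][CH:3]=O`, in which the reactant `C=[CH:5][N:6](O)[N:1](C)[CH:3]=O` gives the two products `C/[N:1]=[N:6]\O` and `C=[CH:5][CH:3]=O`. How high is the barrier, and which of the bonds C3-C5 and N1-C3 is further along at the transition state? The convention for the answer: the level is B3LYP-D3/TZVP in the gas phase and the energies are given in electronic energy, unless something else is named; a barrier is counted from the reactant as the data set optimised it on its own. Bond orders and charges are ours, at B3LYP-D3(BJ)/def2-SVP on the geometries of the RGD1 data set; the energies are that set's own, at B3LYP-D3/TZVP; the set assigned the saddle point to this reaction with a trained classifier, and it reports no path followed from it at a DFT level.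

Now the solution, and you begin with the drawn structures. Which atoms matter? In the reactant C3 is the formyl carbon on N1, N1 is bonded to N6, and N6 carries the vinyl carbon C5 and a hydroxy group. In the products C3 and C5 sit next to each other in one molecule, and N1 and N6 share a double bond in the other. So C3-C5 forms, N6-C5 breaks, N1-C3 breaks, and N6-N1 rises to a double bond. What kind of transition state does that ask for? C3, N1, N6 and C5 are a chain of four atoms in the reactant, so the new bond closes a ring of four atoms at the saddle point.

How high would you put the barrier from the structures alone? The forecaster reasoned that a four-centre acyl shift carries an intrinsic penalty, because the migrating carbon would have to bridge two atoms at once. It thought that the hydroxy and methyl groups on the nitrogens and the vinyl group that includes C5 would ease the shift. For the geometry, the forecaster pictured the formyl carbon caught between its old and new partners, so N1-C3 was expected to be stretched and C3-C5 to be still long.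

Now you can ask the calculation. For the climb it gives a barrier of 84.1 kcal/mol in electronic energy at B3LYP-D3/TZVP in the gas phase (above the reactant as the data set optimised it on its own). On the barrier: the blind forecast of 37.0 kcal/mol for the barrier in electronic energy at B3LYP-D3/TZVP in the gas phase (above the reactant as the data set optimised it on its own) was 47.1 kcal/mol too low. What of the two sides? The calculation gives a reaction energy of 12.4 kcal/mol in electronic energy at B3LYP-D3/TZVP in the gas phase (between the molecules of the two sides, each as the data set optimised it on its own). For the way back it gives a 71.7 kcal/mol reverse barrier in electronic energy at B3LYP-D3/TZVP in the gas phase (above the separate products, each as the data set optimised it on its own).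

Next, where do the atoms of the ring stand? The calculated saddle point has 1.95 Å for C3-C5 and 2.02 Å for N6-C5 and 1.46 Å for N1-C3 at the transition state. On the new bond: the forecast of 2.10 Å for C3-C5 was 0.15 Å too long, which counts as a hit. On the bond from the formyl carbon to nitrogen: the forecast of 1.90 Å for N1-C3 was 0.44 Å too long.

Lengths are one measure; how far has each bond changed? A word on the terms: bond orders are Wiberg bond orders in the IAO basis and charges are IAO charges, at B3LYP-D3(BJ)/def2-SVP on the data set's geometries. On the bond that forms and the formyl bond that breaks: C3-C5 has made 42% of its change in bond order at the transition state, and N1-C3 has made 23% of its change in bond order. For the vinyl carbon's bond to nitrogen, N6-C5 has made 61% of its change in bond order. Set the two breaking bonds side by side: the bond order of N1-C3 at the transition state, 0.90, is larger than that of N6-C5, 0.44. And the bond between the nitrogens? The calculation gives an N6-N1 bond order of 1.33 at the transition state. For the ring as a whole it gives a synchronicity of 0.77 at the transition state. That brings you to the question that was asked: C3-C5 is further along than N1-C3 at the transition state.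

The answer: a barrier of 84.1 kcal/mol in electronic energy at B3LYP-D3/TZVP in the gas phase (above the reactant as the data set optimised it on its own); C3-C5 further along than N1-C3 at the transition state.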